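On seeing `[H]/N=[C:2](/[CH:4]=[CH:5]\C)[NH:8]O` beside `C[CH:5]([CH:4]=[C:2]=N)[NH:8]O`, the forecaster thought of a shift of the hydroxylamino nitrogen along a chain of three carbon atoms. As drawn, N8 is bonded to C2 in the reactant and to C5 in the product. The N8-C5 bond forms and the N8-C2 bond breaks. C5 carries the methyl group on both sides of the arrow and ends up with four single bonds. C2 keeps its imine nitrogen throughout and becomes the middle atom of two cumulated double bonds. The reacting atoms N8, C2, C4 and C5 close a ring of four atoms at the transition state.

The forecaster pictured a bridged arrangement in which N8 would sit roughly midway between the two ends of the carbon chain. It reasoned that a thermal shift of one atom across such a unit should lack any way of keeping bonding to both termini at once (a mistaken premise, since a migrating nitrogen can bond to both by using its lone pair), so the passage should be costly. The forecaster judged the product to be the poorer of the two structures, since a conjugated system would be given up for a cumulated one. The forecaster inferred that the saddle point should look like the product. The departing bond was expected to be stretched beyond an ordinary single bond, and the arriving bond was expected to be the shorter of the two.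

The geometry of the saddle point comes before any energy in this discussion. For the new bond, the optimised structure has N8-C5 measuring 1.85 Å at the transition state, against N8-C5 measuring 1.47 Å at the product end of the path. The blind forecast of 2.05 Å for N8-C5 at the transition state is 0.20 Å longer than the calculated value. The old bond starts with N8-C2 measuring 1.42 Å at the reactant end of the path, and the saddle point shows N8-C2 measuring 1.54 Å at the transition state. For this second distance, the forecast of 2.15 Å for N8-C2 is 0.61 Å longer than the calculated value. Set side by side, N8-C5 at the transition state, 1.85 Å, is longer than N8-C2, 1.54 Å. The forecast that the arriving bond would be the shorter of the two does not hold.

A stationary point of this kind is identified by its vibrations, and here the frequency analysis yields a single imaginary frequency of 486i cm-1. The composition of that mode can be stated for the two bonds to N8: of the stretching of the two forming and breaking bonds in the imaginary mode, N8-C5 makes up 98%.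

Lengths alone do not say how much bonding has been exchanged, and for that a population analysis is needed. As to definitions, the charges are IAO charges and the bond orders are of Wiberg's kind, in the IAO basis, at B3LYP-D3(BJ)/def2-SVP. On this footing the transition state carries an N8-C5 bond order of 0.57 at the transition state and an N8-C2 bond order of 0.84. The carbon chain between the two termini has a C4-C5 bond order of 1.25 and a C2-C4 bond order of 1.29. Expressed as progress, N8-C5 has covered 57% of the way to its product bond order, whereas N8-C2 has covered 21% of the way to its product bond order. In the calculation, at the transition state, N8-C5 is further along than N8-C2. The path as a whole has been followed as well, and the path runs in two stages through a single transition state, with no minimum between them. For the pair of bonds to N8, the two forming and breaking bonds have made 39% of their change in bond order on average at the transition state. Regarding the position of the saddle point along the path, the blind forecast that the transition state would be late does not hold: the transition state is early.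

The charges on the migrating nitrogen and on the carbon that receives it can be followed from the reactant minimum. The analysis assigns N8 with a charge of -0.21 e at the reactant end of the path and N8 with a charge of -0.07 e at the transition state. The receiving carbon appears as C5 with a charge of -0.11 e at the reactant end of the path and as C5 with a charge of 0.04 e at the transition state. What is shown by these values is limited to the two points on the path at which they were evaluated.

There remains the question of how high the saddle point lies and where the path ends. The convention for the energies is as follows: barriers are counted from the minimum at the reactant end of the path; unless something else is named they are given in electronic energy, in the gas phase, at ωB97M-V/def2-TZVP//B3LYP-D3(BJ)/def2-SVP. Between its two ends the step has a 14.2 kcal/mol reaction energy in electronic energy between the minima at the two ends of the path at ωB97M-V/def2-TZVP//B3LYP-D3(BJ)/def2-SVP in the gas phase. The climb to the four-membered saddle point comes out as a barrier of 59.0 kcal/mol in electronic energy above the minimum at the reactant end of the path at ωB97M-V/def2-TZVP//B3LYP-D3(BJ)/def2-SVP in the gas phase. On this final item, the blind forecast of 50.0 kcal/mol for the barrier in electronic energy above the minimum at the reactant end of the path at ωB97M-V/def2-TZVP//B3LYP-D3(BJ)/def2-SVP in the gas phase lies 9.0 kcal/mol under the calculated value.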